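In `CO[C@@:2]1(c2ccco2)[CH:8]=[CH:4][C:3]1=O`, C2 carries a methoxy group and a furan ring, joined through the furan carbon next to the ring oxygen, and its neighbour C3 carries the ketone oxygen. C4 and C8 each bear one hydrogen. The other side of the step is `CO/[C:2](c1ccco1)=[CH:8]/[CH:4]=[C:3]=O`. As drawn, from left to right, this step is an electrocyclic ring opening of a cyclobutenone to a vinylketene.

The reactant is a four-membered carbon ring holding one carbon-carbon double bond and a ketone. C2 is a stereocentre as drawn, with four different partners: the methoxy oxygen, the furan carbon, C3 and C8. The product is an open chain of four carbons, C2, C8, C4 and C3, ending in a ketene. C3-C2 breaks, which opens the ring, and no new sigma bond takes its place. C8-C2 rises to a double bond, C3-C4 rises to a double bond, and C4-C8 drops to a single bond. On the product side C2 is an alkene carbon with three partners, and the methoxy group and the furan ring share it. C3 has a double bond on each side, one to C4 and one to its oxygen.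

Reaction energies are differences between the minima at the two ends of the path; the geometries come from B3LYP-D3(BJ)/def2-SVP and stay the same at both levels; the comparison is of electronic energies in the gas phase. This step's reaction energy is -13.8 kcal/mol at B3LYP-D3(BJ)/def2-SVP and -6.7 kcal/mol at ωB97M-V/def2-TZVP; that is a shift of +7.1 kcal/mol. Over 127 counted steps of this class, shifts run from +1.9 kcal/mol to +5.0 kcal/mol in eight cases of ten, with a median of +3.3 kcal/mol; this step is among those counted and lies over that span. With a further step of this class in hand, the class's rule gives that step's reaction energy at ωB97M-V/def2-TZVP as the one at B3LYP-D3(BJ)/def2-SVP plus 3.3 kcal/mol; 1.7 kcal/mol is the margin, that span's farthest reach from its median; it is the shift's spread that the margin measures: how near either level comes to the true value is another matter. This step by the rule: -13.8 kcal/mol plus 3.3 kcal/mol comes to -10.5 kcal/mol, against -6.7 kcal/mol at ωB97M-V/def2-TZVP, 3.8 kcal/mol away, outside the margin.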